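`C[Si](C)(C)[N:1]=[N+:5]=[N-:7].C[C:6](C#N)=[CH2:4]>>C[Si](C)(C)[N:1]1[N:5]=[N:7][CH2:4][C@@:6]1(C)C#N`

As drawn, an azide bearing a trimethylsilyl group meets an alkene whose substituted carbon holds a methyl group and a cyano group. Two bonds form, N1-C6 and N7-C4, and the product is a ring of five atoms that holds all three nitrogens and both alkene carbons.

For the azide and the alkene, at the reactant end of the path the two partners lie side by side in one complex.

In e, and in the order reactant end of the path, transition state, product end, the labelled atoms bear these IAO charges, at B3LYP-D3(BJ)/def2-SVP: N1 -0.53, -0.42, -0.36; N5 0.34, 0.19, -0.01; N7 -0.24, -0.19, -0.19; C6 -0.01, 0.00, 0.08; C4 -0.25, -0.26, -0.17.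

N5 is the middle nitrogen of the azide, drawn with a formal positive charge between its two nitrogen neighbours. In the calculation, among the labelled atoms N5 has become more negative by 0.15 e on the way to the transition state, more than any other.

N1 is the azide nitrogen bonded to silicon, and in the product it also holds the carbon with the methyl and cyano groups. By the computed charges, the largest shift toward positive charge among the labelled atoms on the way to the transition state is N1's: 0.11 e.

For the silyl azide and the cyano alkene taken as whole molecules, neither partner's net charge reaches 0.05 e at the transition state.

The Wiberg bond orders (IAO basis, at B3LYP-D3(BJ)/def2-SVP) of the bonds that change, again at the reactant end of the path, the transition state and the product end: N1-C6 0.00, 0.33, 0.94; N7-C4 0.01, 0.48, 1.00; N1-N5 1.58, 1.49, 1.17; C6-C4 1.84, 1.40, 0.95; N5-N7 2.27, 2.01, 1.80.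

N7-C4 joins the terminal azide nitrogen to the methylene end of the alkene. In the mode that belongs to the single imaginary frequency of 470i cm-1 at the transition state, N7-C4 has the largest share of the stretching of the two forming bonds: 66%.

Reactant end of the path, transition state, product end: in that order, the sum of the Wiberg orders of the changing bonds that end at one atom: N5 (N1-N5 and N5-N7): 3.85, 3.50, 2.97, the transition state's neither the lowest nor the highest of the three by as much as 0.10; N1 (N1-C6 and N1-N5): 1.58, 1.82, 2.11, the transition state's neither the lowest nor the highest of the three by as much as 0.10.

For the closing of the ring of three nitrogens and two carbons the calculation gives a barrier of 20.8 kcal/mol in electronic energy above the separated molecules at ωB97M-V/def2-TZVP//B3LYP-D3(BJ)/def2-SVP in the gas phase.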